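The forecaster saw the structures, the bonds that change, the level and the medium. It saw no number of the calculation. I begin where it began, with the step as drawn: `C[N+:9](=[CH2:6])[CH2-:3].C[C:7]#[C:4]c1cccc([N+](=O)[O-])c1>>C[N:9]1[CH2:6][C:7](C)=[C:4](c2cccc([N+](=O)[O-])c2)[CH2:3]1`.

As drawn, from left to right, this step is a 1,3-dipolar cycloaddition of an azomethine ylide to an alkyne.

Partner A is `[CH2:6]=[N+:9]([CH2-:3])C`, which bears C3, C6 and N9, and partner B is `C[C:7]#[C:4]c1cccc([N+](=O)[O-])c1`, which bears C4 and C7.

I read the atoms. N9 carries a methyl group and sits between C3 and C6. As drawn, N9 bears the formal plus charge and C3 the formal minus charge. C4 carries the aryl ring, and the nitro group stands meta to the alkyne on that ring. C7 carries a methyl group. Two bonds form, C3-C4 and C6-C7. The triple bond between C4 and C7 ends as the ring double bond, and the double bond between C6 and N9 ends as a single bond. The product ring holds five atoms: N9, C3, C4, C7 and C6.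

Now the forecaster's line of thought. The forecaster reasoned that partner A would be a very electron-rich dipole with only a methyl group on its nitrogen. It reasoned that the nitrophenyl ring on C4 would pull electron density out of the triple bond. It thought the meta nitro group would help by induction alone. It concluded that this pairing should give a low barrier. It thought an alkyne would react somewhat less readily than an alkene. It judged that the two alkyne substituents would add a small cost. The forecaster guessed one figure for the barrier above the complex of the two partners.

Then the two forming bonds. It argued that the two ends of partner A were equivalent, so the alkyne would decide. It reasoned that the aryl-bearing C4 would best delocalize any charge that built up. It expected attack to run further at C7. It expected C6-C7 to be the shorter forming bond and C3-C4 the longer one. The forecaster guessed a length for each. It expected an early transition state with both distances long, given the low barrier and the strongly exothermic ring closure.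

That is the whole forecast. I put it down and open the calculation.

I start with the saddle point itself. The calculation finds a single imaginary frequency of 229i cm-1. The path has a single stage.

Now the height of the climb. Unless something else is named, an energy here is an electronic energy with zero-point energy at ωB97M-V/def2-TZVP on geometries from B3LYP-D3(BJ)/def2-SVP in the gas phase and a barrier is counted from the complex of the two partners. The step comes out with a 7.7 kcal/mol barrier at ωB97M-V/def2-TZVP//B3LYP-D3(BJ)/def2-SVP in the gas phase, in electronic energy with zero-point energy, above the complex of the two partners. The blind forecast of 9.0 kcal/mol for the barrier in electronic energy with zero-point energy above the complex of the two partners at ωB97M-V/def2-TZVP//B3LYP-D3(BJ)/def2-SVP in the gas phase proved 1.3 kcal/mol too high, which counts as a hit. Beyond the saddle point lies a reaction energy of -74.3 kcal/mol at ωB97M-V/def2-TZVP//B3LYP-D3(BJ)/def2-SVP in the gas phase, in electronic energy with zero-point energy, between the minima at the two ends of the path.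

Next I take the frontier orbitals, one partner at a time. Partner A has the HOMO of partner A at -4.2 eV at B3LYP-D3(BJ)/def2-SVP and the LUMO of partner A at 0.0 eV at B3LYP-D3(BJ)/def2-SVP. Partner B has the HOMO of partner B at -6.8 eV at B3LYP-D3(BJ)/def2-SVP and the LUMO of partner B at -2.5 eV at B3LYP-D3(BJ)/def2-SVP. I pair them both ways. The gap from the HOMO of partner A to the LUMO of partner B at B3LYP-D3(BJ)/def2-SVP, 1.7 eV, is smaller than the gap from the HOMO of partner B to the LUMO of partner A at B3LYP-D3(BJ)/def2-SVP, 6.8 eV.

Which way does the charge go? By bond order is meant the Wiberg bond order in the IAO basis, by charge the IAO charge, at B3LYP-D3(BJ)/def2-SVP. Partner A has given up 0.19 e of charge at the transition state, and partner B has taken up 0.19 e of charge at the transition state.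

What does it cost to bend the two molecules? The electronic distortion energy of partner A at B3LYP-D3(BJ)/def2-SVP in the gas phase, 3.6 kcal/mol, is smaller than that of partner B, 6.2 kcal/mol. Against that cost stands an electronic interaction energy of -13.5 kcal/mol between the two distorted partners at the transition state at B3LYP-D3(BJ)/def2-SVP in the gas phase.

Now the geometry of the forming bonds, one at a time. The optimised structure has C6-C7 measuring 2.43 Å at the transition state. The forecast of 2.25 Å for C6-C7 proved 0.18 Å too short.

I move to the other forming bond. The same structure has C3-C4 measuring 2.65 Å. The forecast of 2.45 Å for C3-C4 proved 0.20 Å too short.

For scale I go to the finished ring, which has C6-C7 measuring 1.51 Å at the product end of the path and C3-C4 measuring 1.51 Å.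

One question remains: how far have the bonds come? The saddle point carries C6-C7 with a bond order of 0.22 at the transition state and C3-C4 with a bond order of 0.14. The bonds of the two partners stand at C6-N9 with a bond order of 1.32, C7-C4 with a bond order of 2.53 and N9-C3 with a bond order of 1.40. C6-C7 has made 21% of its change in bond order, and C3-C4 has made 14% of its change in bond order. The two forming bonds have made 18% of their change in bond order on average. I also note a synchronicity of 0.78 at the transition state. The blind forecast that the transition state would be early holds: this is an early transition state.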